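`COC(=O)C[C:3]#[C:5][C:1]1([O:7][S:8]C)CCC1`

The ring in which the bonds change at the saddle point holds five atoms, C3, C5, C1, O7 and S8, and the step is `COC(=O)C[C:3]#[C:5][C:1]1([O:7][S:8]C)CCC1>>COC(=O)C[C:3](=[C:5]=[C:1]1CCC1)[S@@:8](C)=[O:7]`. On the left, S8 carries a methyl group and is bonded to O7. O7 is bonded to C1, a carbon of a four-membered ring, and C1 is joined to C5 of the triple bond C3-C5. C3 carries the chain that ends in the ester group. On the right, S8 is bonded to C3. C3-S8 is the new bond, and C1-O7 breaks. C3-C5 is drawn triple on the left and double on the right, while C5-C1 rises to a double bond and O7-S8 rises to a double bond. The step drawn here, read from left to right, is a [2,3]-sigmatropic rearrangement of a propargylic sulfenate to an allenyl sulfoxide.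

The saddle point and the minima on both sides were optimised at B3LYP-D3(BJ)/def2-SVP, and every other level named here is a single point on those geometries. How high is the barrier to this step? On which side of zero does the reaction energy lie? And how far do these numbers differ from level to level?

Here the level is B3LYP-D3(BJ)/def2-SVP in the gas phase, energies are told in electronic energy and a barrier is measured from the reactant at its lowest located minimum, save where something else is named. The calculation gives a barrier that comes to 21.5 kcal/mol above the reactant at its lowest located minimum, in electronic energy at B3LYP-D3(BJ)/def2-SVP in the gas phase. For the two ends of the step it yields a reaction energy of 6.4 kcal/mol between the reactant and the product, each at its lowest located minimum, in electronic energy at B3LYP-D3(BJ)/def2-SVP in the gas phase.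

The first single point to look at is B3LYP/def2-SVP. It gives the step a barrier that comes to 25.0 kcal/mol above the reactant at its lowest located minimum, in electronic energy at B3LYP/def2-SVP//B3LYP-D3(BJ)/def2-SVP in the gas phase. Beside that barrier stands a reaction energy of 8.2 kcal/mol between the reactant and the product, each at its lowest located minimum, in electronic energy at B3LYP/def2-SVP//B3LYP-D3(BJ)/def2-SVP in the gas phase. Set against B3LYP-D3(BJ)/def2-SVP, B3LYP/def2-SVP//B3LYP-D3(BJ)/def2-SVP raises the barrier, counted from the reactant at its lowest located minimum, by 3.5 kcal/mol; both barriers are in electronic energy in the gas phase.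

Now the basis set changes, one at a time. With B3LYP-D3(BJ)/6-31G(d) the step has a barrier that comes to 20.1 kcal/mol above the reactant at its lowest located minimum, in electronic energy at B3LYP-D3(BJ)/6-31G(d)//B3LYP-D3(BJ)/def2-SVP in the gas phase. The two ends are then separated by a reaction energy of 3.6 kcal/mol between the reactant and the product, each at its lowest located minimum, in electronic energy at B3LYP-D3(BJ)/6-31G(d)//B3LYP-D3(BJ)/def2-SVP in the gas phase. Set against B3LYP-D3(BJ)/def2-SVP, B3LYP-D3(BJ)/6-31G(d)//B3LYP-D3(BJ)/def2-SVP lowers the barrier, counted from the reactant at its lowest located minimum, by 1.4 kcal/mol; both barriers are in electronic energy in the gas phase. With B3LYP-D3(BJ)/def2-TZVP the step has a barrier that comes to 16.0 kcal/mol above the reactant at its lowest located minimum, in electronic energy at B3LYP-D3(BJ)/def2-TZVP//B3LYP-D3(BJ)/def2-SVP in the gas phase. Alongside it stands a reaction energy of -5.4 kcal/mol between the reactant and the product, each at its lowest located minimum, in electronic energy at B3LYP-D3(BJ)/def2-TZVP//B3LYP-D3(BJ)/def2-SVP in the gas phase. Set against B3LYP-D3(BJ)/def2-SVP, B3LYP-D3(BJ)/def2-TZVP//B3LYP-D3(BJ)/def2-SVP lowers the barrier, counted from the reactant at its lowest located minimum, by 5.5 kcal/mol; both barriers are in electronic energy in the gas phase.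

The last two single points change the functional and the basis set at once. For M06-2X/6-31G(d) the calculation has a barrier that comes to 29.4 kcal/mol above the reactant at its lowest located minimum, in electronic energy at M06-2X/6-31G(d)//B3LYP-D3(BJ)/def2-SVP in the gas phase. The ends of the step come out with a reaction energy of 10.3 kcal/mol between the reactant and the product, each at its lowest located minimum, in electronic energy at M06-2X/6-31G(d)//B3LYP-D3(BJ)/def2-SVP in the gas phase. Set against B3LYP-D3(BJ)/def2-SVP, M06-2X/6-31G(d)//B3LYP-D3(BJ)/def2-SVP raises the barrier, counted from the reactant at its lowest located minimum, by 7.9 kcal/mol; both barriers are in electronic energy in the gas phase. For ωB97X-D/6-311+G(d,p) the step carries a barrier that comes to 26.4 kcal/mol above the reactant at its lowest located minimum, in electronic energy at ωB97X-D/6-311+G(d,p)//B3LYP-D3(BJ)/def2-SVP in the gas phase. With it goes a reaction energy of 5.8 kcal/mol between the reactant and the product, each at its lowest located minimum, in electronic energy at ωB97X-D/6-311+G(d,p)//B3LYP-D3(BJ)/def2-SVP in the gas phase. Set against B3LYP-D3(BJ)/def2-SVP, ωB97X-D/6-311+G(d,p)//B3LYP-D3(BJ)/def2-SVP raises the barrier, counted from the reactant at its lowest located minimum, by 4.9 kcal/mol; both barriers are in electronic energy in the gas phase. By experiment this kind of rearrangement runs downhill, even where a calculation makes it uphill: in solution, propargylic sulfenates as a rule turn wholly into the allenyl sulfoxides.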